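`CC[C:3]#[N+:7][CH-:6]/[C:2](C)=[N:4]/C1CC1`

C3-N4 is the one bond that has to be made in `CC[C:3]#[N+:7][CH-:6]/[C:2](C)=[N:4]/C1CC1>>CC[c:3]1[n:7][cH:6][c:2](C)[n:4]1C1CC1`, and as drawn nothing has to break outright. As drawn, from left to right, this step is a ring closure of a C-imidoyl nitrile ylide to an imidazole.

Walk along the chain on the left. C3 carries the ethyl group and is triple-bonded to N7, which bears the formal plus charge. N7 is joined to C6, which bears the formal minus charge. C6 is joined to C2, which carries the methyl group and is double-bonded to N4, and N4 carries the cyclopropyl group. The two ends of the chain are C3 and N4, so a ring closes. The ring in the product has five atoms, with the ethyl, methyl and cyclopropyl groups on three neighbouring ring atoms. C6-C2 gains double-bond character on the way there, and the triple bond C3-N7 and the double bond C2-N4 become ring bonds.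

That leaves plain questions for anyone planning this closure. How close are C3 and N4 at the saddle point? How much of the new bond exists there, and how much have the bonds along the chain moved? Does either end hand over charge? What does it cost, and where does it finish?

Before the answers, bond orders are Wiberg bond orders in the IAO basis and charges are IAO charges, at B3LYP-D3(BJ)/def2-SVP. The optimised saddle point has C3-N4 at 2.62 Å at the transition state, on the way to C3-N4 at 1.39 Å at the product end of the path. The new contact carries a bond order of 0.17 for C3-N4 at the transition state. C3-N4 stands at 8% of its change in bond order. The transition state is early. Along the chain, the calculation has a bond order of 2.04 for C3-N7 at the transition state, a bond order of 1.69 for C2-N4 and a bond order of 1.14 for C6-C2.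

Now the charge on the two ends. C3 goes with 0.01 e on C3 at the reactant end of the path and 0.06 e on C3 at the transition state. N4 goes with -0.33 e on N4 at the reactant end of the path and -0.32 e on N4 at the transition state.

Then the cost. Energies are given in electronic energy at ωB97M-V/def2-TZVP//B3LYP-D3(BJ)/def2-SVP in the gas phase and a barrier is counted from the minimum at the reactant end of the path, unless something else is named. Across the functionals, one set of structures, the saddle point and the minima on both sides as optimised at B3LYP-D3(BJ)/def2-SVP, gives a barrier in electronic energy above the minimum at the reactant end of the path in the gas phase of 1.2 kcal/mol at B3LYP-D3(BJ)/def2-SVP, 1.7 kcal/mol at M06-2X/6-311+G(d,p), 1.3 kcal/mol at PBE0-D3(BJ)/def2-SVP, 1.0 kcal/mol at ωB97X-D/def2-SVP and 0.7 kcal/mol at ωB97M-V/def2-TZVP. What about a solvent around the molecule? The barrier, counted from the reactant at its lowest located minimum, moves by 1.0 kcal/mol on the way from the gas phase into the SMD (solvation model based on density) continuum model of acetonitrile, at B3LYP-D3(BJ)/def2-SVP, in electronic energy: the two values count as about the same. For the other solvent, the barrier, counted from the reactant at its lowest located minimum, moves by 0.6 kcal/mol on the way from the gas phase into the SMD (solvation model based on density) continuum model of toluene, at B3LYP-D3(BJ)/def2-SVP, in electronic energy: the two values count as about the same. The step comes with a reaction energy of -64.8 kcal/mol at ωB97M-V/def2-TZVP//B3LYP-D3(BJ)/def2-SVP in the gas phase, in electronic energy, between the minima at the two ends of the path.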